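How far along its path does the saddle point of this step lie, and does the step go with the others of its class?

Let us begin with what the drawing shows at the reacting atoms: `CCC/[CH:9]=[CH:4]/[CH2:1][SiH2:6]C>>CCC[C@@H:9]([CH:4]=[CH2:1])[SiH2:6]C`. On the left, Si6 carries a methyl group and two hydrogens, and its fourth bond goes to C1. C1 is a methylene carbon, and its other neighbour is C4. C4 bears one hydrogen and is joined by a double bond to C9. C9 bears one hydrogen as well, and the propyl group sits there. The double bond is drawn trans, with C1 and the propyl group on opposite sides of it. The two end carbons of this three-carbon unit differ as drawn: C1 bears silicon and hydrogens, and C9 bears the propyl group and a hydrogen.

The step drawn here, read from left to right, is a 1,3-silyl shift of an allylsilane.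

Now follow the atoms from left to right. Si6-C9 forms, which attaches silicon to the carbon that bears the propyl group. Si6-C1 breaks, and C1 is left without silicon. One bond to silicon forms and one breaks, both in the same step as drawn. The carbon chain answers to this exchange. C4-C9 drops to a single bond, and C1-C4 rises to a double bond. The double bond has moved by one position along the chain.

The right-hand side, `[CH2:1]=[CH:4][C@H:9](CCC)[SiH2:6]C`, holds the same atoms in a new arrangement. C1 is now a terminal methylene, and C4 still bears its one hydrogen. C9 now carries four different groups: a hydrogen, the propyl group, the silicon group and the vinyl unit made of C4 and C1. C9 is therefore a stereocentre, and the product is drawn as one of its two mirror forms. Si6 keeps its methyl group and its two hydrogens on both sides of the arrow, and the propyl group stays on C9.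

Counted from the minimum at the reactant end of the path, the energies are electronic, at B3LYP-D3(BJ)/def2-SVP in the gas phase; how far a bond has come is measured by the share made of its change in Wiberg bond order from end to end of the path. The barrier comes to 52.4 kcal/mol, the reaction energy to +4.2 kcal/mol. The saddle point in numbers: Si6-C9 2.32 Å (bond order 0.25) and Si6-C1 2.36 Å (bond order 0.25). On the mean the two forming and breaking bonds have come 50% of their way at the saddle point; the 181 steps of its class computed alike show a median of 51%, eight of ten between 49% and 53%: this step lies at the lower edge of that span, within a point of its end. These steps split at their median reaction energy, +4.2 kcal/mol: the less uphill half has its saddle points at a median of 51%, the other half at 53%: in this class the bonds have come less far at the saddle points of the less uphill steps; this step is of the less uphill half. The 167 classes computed alike, cut in three by their median reaction energies: in the most downhill third (-107.9 kcal/mol to -35.0 kcal/mol) the classes' saddle points lie at a median of 26%, in the middle third at 39%, in the third at the uphill end (-7.8 kcal/mol to +38.4 kcal/mol) at 51%; this step's class, at +4.2 kcal/mol, is of the last third; for related steps textbooks know this direction, the more downhill the earlier the saddle point, as the Hammond postulate. In 0 of every 100 steps of this step's class the bond that stands in Si6-C9's place is further along at the saddle point than the one in Si6-C1's, in 98 the other way round; in 2 the two are level or no call can be made; in this step Si6-C1 is the further along. Within 2 points of the median of this step's class: there lie eight of ten or more of its steps, and so much a next step of the class has to allow for; less far the less uphill that next step is.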